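`C(C[S:9][C:6](=S)[N:1]1[CH2:7][C@@H:2]([CH3:8])[CH2:4][CH2:5][CH2:3]1)n1c(cnc1C)[N+](=O)[O-]`

The ring carries its neighbours at N1 and at C2. On N1 hangs a dithiocarbamate: N1 is bonded to C6, C6 carries a thione sulfur and S9, and S9 leads through an ethylene link to a ring nitrogen of a methyl nitroimidazole. The imidazole and its nitro group lie at the end of that chain, away from the ring. On C2 sits the methyl group C8, and C2 is a stereocentre with its configuration set in the drawing. C7 stands between C2 and N1.

This is the whole molecule: `C(C[S:9][C:6](=S)[N:1]1[CH2:7][C@@H:2]([CH3:8])[CH2:4][CH2:5][CH2:3]1)n1c(cnc1C)[N+](=O)[O-]`.

Both energies and geometries rest on OrbMol v2 (a neural network potential).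

Follow the moving atoms in order: N1 is bonded to C3, C3 to C5, C5 to C4, C4 to C2, C2 to C7, and C7 back to N1, closing a saturated ring.

The motion is a piperidine ring leaving its chair.

The drawing leaves several things open. Which chair does the ring start from, and where does C8 point in it? Where does the ring go when it leaves? Does N1 stay planar under the thiocarbonyl group, and does the C6-N1 bond keep its alignment while the ring folds? How deep is the pucker along the way? What does the trip cost?

Now the shape along the path. The chair is the one in which C8 on C2 is equatorial. The ring sets out as a chair and ends as a boat-like form. In the chair the angle sum at N1 is about 360°, at the saddle point 360°, in the boat-like form about 360°. The twist about C6-N1 (zero when flat) is about 0° in the transition state.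

The potential stands in for ωB97M-V in def2-TZVPD.

The ring's puckering amplitude reads 0.62 Å in the transition state, against 0.58 Å in the chair and 0.76 Å in the boat-like form.

Now the energies.

Barriers start from the starting form, in gas-phase electronic energy, where nothing else is named.

The ring meets a 7.1 kcal/mol barrier in electronic energy, or a barrier of 6.8 kcal/mol in free energy at 298 K, Grimme's treatment of low modes.

The path began from a single initial conformer.

The end lies 4.6 kcal/mol above the start in electronic energy. In free energy at 298 K the end lies at 3.9 kcal/mol against the start. The boat-like form sits behind a return barrier of 2.5 kcal/mol in electronic energy.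

This is the first leg of a ring inversion; the way on to the other chair was not computed.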